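`C/[N:4]=[N+:1](\C)[N-:9]C(=O)C(F)(F)F.COC(=O)O[CH:7]=[CH2:3]>>COC(=O)O[C@H:7]1[N:4](C)[N:1](C)[N:9](C(=O)C(F)(F)F)[CH2:3]1`

`CC(=O)[N-:9]/[N+:1](C)=[N:4]/C.COC(=O)O[CH:7]=[CH2:3]>>COC(=O)O[C@@H:7]1[N:4](C)[N:1](C)[N:9](C(C)=O)[CH2:3]1`

One class holds both reactions shown: taken from left to right as drawn, either one is a 1,3-dipolar cycloaddition of an azimine to an alkene.

The single change between the two structures is the group on N9: trifluoroacetyl in the trifluoroacetyl member, acetyl in the acetyl member. On the left-hand side of each reaction stand two separate molecules. One is the azimine, a chain of three nitrogen atoms, N4, N1 and N9, with a methyl group on N4, a methyl group on N1 and the varied group on N9; N4-N1 is drawn as a double bond, N1 carries a formal positive charge and N9 a formal negative charge. The other is the alkene, whose C7 bears the methoxycarbonyloxy group and whose C3 is a methylene end. On the right-hand side of each reaction stands one molecule, a saturated five-membered ring of C7, N4, N1, N9 and C3, with no formal charges. The right-hand side has two bonds that the left-hand side lacks: N4-C7 forms, and N9-C3 forms. N4-N1 drops to a single bond. C7-C3 drops to a single bond. The changed group sits directly on N9, one of the atoms whose bonds change: its carbonyl carbon is bonded to the end nitrogen of the chain on the left-hand side and to a ring nitrogen next to C3 on the right-hand side. The fluorine atoms of the trifluoroacetyl member stand on the carbon beyond that carbonyl carbon, two bonds from N9, where the acetyl member has hydrogen atoms.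

A reaction energy is, for both members, the difference between the separate, relaxed molecules of the two sides, left-hand side subtracted from right-hand side; reaction energies are ranked with their signs, the more negative being the lower, and not ranked at 1.0 kcal/mol or less apart; the same structures, those optimised in the gas phase, are used in both media; only the medium changes; the reaction energies stay electronic and at B3LYP-D3(BJ)/def2-SVP.

The trifluoroacetyl member has a reaction energy of -52.9 kcal/mol in the gas phase, the acetyl member one of -54.1 kcal/mol; the difference comes to 1.2 kcal/mol, and the lower value belongs to the acetyl member.

In a conductor-like polarizable continuum model of toluene the reaction energy of the trifluoroacetyl member is -48.8 kcal/mol and that of the acetyl member -50.9 kcal/mol; the acetyl member's reaction energy is the lower of the two, by 2.1 kcal/mol.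

On paper, the acetyl member's reaction forwards and the trifluoroacetyl member's backwards add up to an exchange, whose energy is the acetyl member's reaction energy less the trifluoroacetyl member's.

The trifluoroacetyl member's reaction energy shifts by +4.1 kcal/mol between the gas phase and the conductor-like model of toluene; the acetyl member's shifts by +3.2 kcal/mol; with its sign, the difference is -1.2 kcal/mol before and -2.1 kcal/mol after the change, 0.9 kcal/mol apart.

Within the class (300 counted pairs from 222 reactions), a reaction energy shifts by 3.3 kcal/mol in the median, a difference by 0.5 kcal/mol (sizes only); eight in ten differences change by 0.9 kcal/mol at most; a lower member can be named in the gas phase in 235 pairs: in the conductor-like model of toluene the same member is lower in 218, the other in none, and the call is too close in 17; the pairs counted for the class include this pair.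

On a further pair from this class, the difference in the gas phase serves as the estimate in the conductor-like model of toluene, to within 0.9 kcal/mol eight times out of ten; the ranking is kept in 218 of 235 ranked pairs; a difference changes by 0.5 kcal/mol in the median, a reaction energy on its own shifts by 3.3 kcal/mol: at least twice as much; the counts compare one setting with the other and give no verdict on the continuum model.

For this pair the rule is off by 0.9 kcal/mol, a miss within the 0.9 kcal/mol that covers eight pairs in ten; in the gas phase as in the conductor-like model of toluene, the lower reaction energy belongs to the acetyl member.

How often such an estimate holds was counted on some computed cases of the class; for further cases it may hold less often.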